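The forecaster could see the structures and which bonds change, and it could see no number from the calculation. The drawing is this: `O(c1c([c:7]([O-:8])c(-n2c(nnn2)-c2ccc(OC)cc2)cc1OC)OC)C.[CH3:4][Cl:5]>>c1cc(-c2n(-c3cc(OC)c(OC)c(OC)[c:7]3[O:8][CH3:4])nnn2)ccc1OC.[Cl-:5]`. The change drawn is a substitution of halide by an aryloxide. O8 carries the formal negative charge and sits on C7 of a benzene ring. C4 is the methyl carbon, and Cl5 is the chlorine on it. O8-C4 forms and C4-Cl5 breaks, so the product side shows a methyl ether and a chloride ion. One ring neighbour of C7 bears a tetrazole ring of five atoms. The benzene ring also carries three methoxy groups, and one of them stands on the other neighbour of C7.

The forecaster pictured O8 attacking C4 from the side opposite Cl5. The forecaster judged this nucleophile much weaker than a simple alkoxide. The forecaster reasoned that the charge on O8 would spread into the ring, and that the tetrazole would pull on it further. The forecaster thought the three methoxy groups might partly offset this. The forecaster expected the saddle point of such a stabilised anion to lie above the separated partners in electronic energy. The forecaster reasoned that joining two species into one would add a further cost in free energy. The forecaster concluded that these two costs would make up the barrier.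

For the geometry, the forecaster reasoned that a weak nucleophile would need chloride to depart substantially before bonding firmly. The forecaster expected C4-Cl5 to be clearly stretched beyond its normal length, and expected O8-C4 to remain longer than in the ether.

How high is the step? A neural network potential named OrbMol v2 gave the coordinates and energies. For the energies below, the zero is the separated molecules, in gas-phase free energy (low modes treated after Grimme, 1 atm and 298 K), save where noted. The calculation returns a 16.3 kcal/mol barrier, and the blind guess of 18.0 kcal/mol for the barrier lay 1.7 kcal/mol too high. The path started from one initial conformer.

Now the two bonds at the saddle point. GFN2-xTB provided the Wiberg bond orders and the charges. Take the new bond to oxygen. The product has O8-C4 at 1.45 Å at the path's product end. The saddle point has O8-C4 measuring 2.01 Å at the saddle, and the forecast of 2.00 Å for O8-C4 ended up 0.01 Å too short. That same structure carries an O8-C4 bond order of 0.36 and a C7-O8 bond order of 1.30. Its three reacting atoms stand with O8-C4-Cl5 at 175° at the saddle point.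

The carbon-chlorine bond comes last. The reactant chloromethane has C4-Cl5 of length 1.81 Å at the path's start. The saddle point shows a C4-Cl5 bond order of 0.50 in the transition structure and C4-Cl5 at 2.26 Å in the transition state, and the guess of 2.13 Å for C4-Cl5 was 0.13 Å too short. The potential mimics ωB97M-V with def2-TZVPD.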